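At the saddle point of this step, which of the bonds that must change have actually moved, and what does it cost to get there?

The step as drawn is `c1n[cH:3][n:2][n:1][cH:6]1.FC(F)(F)c1cccc(C[C:8]#[CH:5])c1>>FC(F)(F)c1cccc(C[c:8]2[cH:3]nc[cH:6][cH:5]2)c1.[N:1]#[N:2]`. As drawn, from left to right, this step is a Diels-Alder reaction of a triazine or pyridazine with an alkyne in which dinitrogen leaves in the same kinetic step. From the saddle point the path followed at this level leads down to the aromatic ring and dinitrogen and passes the bicyclic adduct's geometry without stopping at a minimum. Partner A is `c1[cH:6][n:1][n:2][cH:3]n1`, which bears N1, N2, C3 and C6, and partner B is `[CH:5]#[C:8]Cc1cccc(C(F)(F)F)c1`, which bears C5 and C8.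

Partner A is a six-membered ring. In that ring N1 and N2 are neighbours, flanked by C6 and C3, and each of these two carbons carries a hydrogen. The third ring nitrogen takes part in none of the four bonds that form or break. In partner B, C5 is the alkyne carbon that carries a hydrogen, and C8 carries the methylene link to the aryl ring with its trifluoromethyl group. Two bonds form, C6-C5 and C3-C8. Two bonds break, C6-N1 and N2-C3, and that releases N1 and N2 as dinitrogen.

How long are these four bonds at the saddle point? The optimised structure has C6-C5 at 2.12 Å and C3-C8 at 2.23 Å and C6-N1 at 1.38 Å and N2-C3 at 1.38 Å at the transition state. For comparison, the path opens with C6-N1 measuring 1.33 Å at the reactant end of the path and N2-C3 measuring 1.33 Å.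

Charges are IAO charges and bond orders are Wiberg bond orders in the IAO basis, at B3LYP-D3(BJ)/def2-SVP. How far has each bond come in bond order? C6-C5 has covered 26% of the way to its product bond order at the transition state, and C3-C8 has covered 23% of the way to its product bond order. C6-N1 has covered 17% of the way to its product bond order, and N2-C3 has covered 15% of the way to its product bond order.

Do the bonds move as pairs, and does one pair run ahead of the other? Along the path C6-C5 and C3-C8 change together, and along the path C6-N1 and N2-C3 change together. Along the path C6-N1 lags behind C6-C5, and along the path N2-C3 lags behind C3-C8.

What shape does the path take, and where on it does the saddle point stand? The path runs in two stages through a single transition state, with no minimum between them. On average the four forming and breaking bonds stand at 20% of their change in bond order at the transition state, and the saddle point is early.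

Which motion carries the molecules across? The saddle point has a single imaginary frequency of 499i cm-1. In that motion, C6-C5 makes up 51% of the stretching of the four forming and breaking bonds in the imaginary mode, and C3-C8 makes up 46% of the stretching of the four forming and breaking bonds in the imaginary mode.

Which partner gives electrons? Partner B has given up 0.06 e of charge at the transition state, and partner A has taken up 0.06 e of charge at the transition state. Alongside this charge shift, the gap from the HOMO of partner B to the LUMO of partner A at B3LYP-D3(BJ)/def2-SVP, 4.9 eV, is smaller than the gap from the HOMO of partner A to the LUMO of partner B at B3LYP-D3(BJ)/def2-SVP, 5.6 eV.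

What does the climb cost? Unless something else is named, an energy here is an enthalpy at ωB97M-V/def2-TZVP on geometries from B3LYP-D3(BJ)/def2-SVP in the gas phase and a barrier is counted from the complex of the two partners. The calculation gives a 28.6 kcal/mol barrier above the complex of the two partners, in enthalpy at ωB97M-V/def2-TZVP//B3LYP-D3(BJ)/def2-SVP in the gas phase.

What does it take, in electronic energy, to bend each partner into shape? The 21.8 kcal/mol of electronic energy to distort partner A, the 13.3 kcal/mol of electronic energy to distort partner B and the electronic interaction energy of -16.6 kcal/mol between them add up to the barrier of 18.5 kcal/mol in electronic energy above the separated molecules at B3LYP-D3(BJ)/def2-SVP in the gas phase.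

Where does the step end? Past the saddle point comes a -95.5 kcal/mol reaction energy between the minima at the two ends of the path, in enthalpy at ωB97M-V/def2-TZVP//B3LYP-D3(BJ)/def2-SVP in the gas phase.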